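`C/[C:8]([N:2]=[C:9]=O)=[N:1]/[CH:5]=[CH2:7]`

Let us start with the ring of atoms in which the bonds change: C7, C5, N1, C8, N2 and C9, six atoms that form a ring at the saddle point. We write the starting material as `C/[C:8]([N:2]=[C:9]=O)=[N:1]/[CH:5]=[CH2:7]`. It is an open chain. At one end stands the vinyl group, with the methylene carbon C7 and its neighbour C5, and C5 is bonded to N1. In the middle stands C8, which bears the methyl group and is joined to both nitrogens. At the other end stands the isocyanate group, N2 and C9, with the oxygen on C9.

Now we walk round. The bond C7-C9 forms, and that joins the two ends of the chain. C7-C5 drops to a single bond. C5-N1 rises to a double bond. C8-N1 drops to a single bond. C8-N2 rises to a double bond. C9-N2 drops to a single bond. The oxygen stays doubly bonded to C9, and what we draw at the end is the heterocycle `C[C:8]1=[N:2][C:9](=O)[CH2:7][CH:5]=[N:1]1`, with a ring of six atoms.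

Before any energy goes on the board we fix the convention: the level is B3LYP-D3(BJ)/def2-SVP in the gas phase and the energies are given in electronic energy, unless something else is named; a barrier is counted from the minimum at the reactant end of the path. The saddle point and the minima on both sides were optimised there, and every other level is a single point on those geometries.

What is open, then? How high is the climb to this saddle point at the geometry's own level? What does each of the other levels make of it? And how many kilocalories lie between the answers?

The barriers come one level after another: the barrier in electronic energy above the minimum at the reactant end of the path in the gas phase, always with the saddle point and the minima on both sides as optimised at B3LYP-D3(BJ)/def2-SVP, comes to 16.0 kcal/mol at B3LYP-D3(BJ)/def2-SVP, 16.6 kcal/mol at B3LYP/def2-SVP and 18.4 kcal/mol at M06-2X/def2-TZVP.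

The reaction energies get a paragraph of their own. For the ring closure the geometry's own level yields a reaction energy of -2.5 kcal/mol in electronic energy between the minima at the two ends of the path at B3LYP-D3(BJ)/def2-SVP in the gas phase. Next to it we write a reaction energy of -2.0 kcal/mol in electronic energy between the minima at the two ends of the path at B3LYP/def2-SVP//B3LYP-D3(BJ)/def2-SVP in the gas phase. The third entry is a reaction energy of -4.2 kcal/mol in electronic energy between the minima at the two ends of the path at M06-2X/def2-TZVP//B3LYP-D3(BJ)/def2-SVP in the gas phase.

Now the shifts against the geometry's own level, in the same order. As for the dispersion term, at B3LYP-D3(BJ)/def2-SVP, in electronic energy, the D3(BJ) dispersion term moves the barrier, counted from the minimum at the reactant end of the path, by 0.6 kcal/mol, which counts as about the same. As for the third level, going from B3LYP-D3(BJ)/def2-SVP to M06-2X/def2-TZVP//B3LYP-D3(BJ)/def2-SVP, in electronic energy in the gas phase, raises the barrier, counted from the minimum at the reactant end of the path, by 2.4 kcal/mol.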